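The first thought on seeing the structures would be for the benzene ring and the price of giving it up. They are these: `[cH:9]1[c:1]2N(C(=O)OC(C)(C)C)C[C@H](CCl)c2c[cH:6][c:7]1[O:8][C:3]([CH:11]=[CH2:5])(C)C>>N1(C(=O)OC(C)(C)C)[C:1]2=C(C=[CH:6][C:7](=[O:8])[C@@H:9]2[CH2:5][CH:11]=[C:3](C)C)[C@H](C1)CCl`

In kind, the step is a Claisen shift of an allyl aryl ether.

In the reactant, O8 joins the ring carbon C7 to C3. C3 carries two methyl groups and a vinyl group made up of C11 and C5. C9 is the ring carbon between C7 and C1, and C1 bears the ring nitrogen with its carbamate group. Between reactant and product, C5-C9 forms and C3-O8 breaks. O8-C7 turns into a double bond, C11-C3 turns into a double bond, and C5-C11 becomes single.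

How high should the barrier be? The forecaster reasoned that losing the benzene character of the ring would be the main cost. A simple allyl aryl ether would serve as its yardstick. The two methyl groups on C3 should stabilize developing allyl-like positive charge. They should also weaken the carbon-oxygen bond, and that should bring the barrier under the yardstick. The forecaster judged that the carbamate nitrogen would enrich C9 only slightly. It thought that the hindrance beside C9 would cancel that gain.

How long should the two changing bonds be at the saddle point? The forecaster expected bond breaking to outrun bond making. It reasoned that the tertiary carbon C3 would let C3-O8 stretch further than in the parent system. It expected C5-C9 to stay the longer of the two because the hindered carbon C9 would engage late.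

Now for the calculation.

The source of the energies and structures is the neural network potential OrbMol v2. The measure is gas-phase electronic energy, from the minimum at the start of the path.

The calculation gives the step a barrier of 31.9 kcal/mol. The blind guess of 31.0 kcal/mol for the barrier lies 0.9 kcal/mol under the calculated value. Next comes a reaction energy of 6.8 kcal/mol, from start to end of the path. A single initial conformer stands behind the barrier.

The next question concerns the bonds at the saddle point. The bond orders are Wiberg values, by GFN2-xTB. The two bonds that form and break have a bond order of 0.33 for C5-C9 at the saddle point and a bond order of 0.26 for C3-O8. Within the ring, the same picture shows a bond order of 1.18 for C7-C9, a bond order of 1.25 for C1-C9 and a bond order of 1.19 for C7-C6. The oxygen on C7 has a bond order of 1.45 for O8-C7. The three carbons of the allyl unit show a bond order of 1.41 for C11-C3 and a bond order of 1.48 for C5-C11.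

What remains are the lengths, beginning with the bond that breaks. The reactant has C3-O8 of length 1.46 Å at the path's start. The saddle point has a C3-O8 separation of 2.14 Å in the transition state. The forecast of 2.30 Å for C3-O8 is 0.16 Å longer than the calculated value.

The bond that forms comes last. The product has C5-C9 of length 1.57 Å at the product end. The saddle point has C5-C9 at 2.18 Å at the transition state. The forecast of 2.45 Å for C5-C9 is 0.27 Å longer than the calculated value. The potential was built to copy ωB97M-V/def2-TZVPD. A shift fitted to DFT on like steps lowered the energy of the saddle point by three tenths of a kcal/mol.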